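What does one group on one carbon do to this cycloaddition: to its barrier, to its transition state, and to the place where the step ends?

The reaction of the 1,3-dioxolan-2-yl member is drawn as `Cl[c:6]1o[cH:4][cH:3][cH:5]1.C1COC([CH:2]=[O:1])O1>>Cl[C@:6]12O[C@H:4]([CH:3]=[CH:5]1)[O:1][C@H:2]2C1OCCO1`, and that of the acetoxymethyl member as `Cl[c:6]1o[cH:4][cH:3][cH:5]1.CC(=O)OC[CH:2]=[O:1]>>CC(=O)OC[C@@H:2]1[C@:6]2(Cl)O[C@@H:4]([CH:3]=[CH:5]2)[O:1]1`. Both start from the same chlorofuran, `Cl[c:6]1[cH:5][cH:3][cH:4]o1`, and they differ in the aldehyde alone: `[O:1]=[CH:2]C1OCCO1` in one, `CC(=O)OC[CH:2]=[O:1]` in the other. Reading the labels, C6 is the ring carbon that carries chlorine, C4 is the other ring carbon beside the ring oxygen, C2 is the aldehyde carbon and O1 is its oxygen. Two bonds form: C6-C2 and C4-O1. On the way to the product, C2-O1 drops to a single bond, C6-C5 drops to a single bond, C3-C4 drops to a single bond, and C5-C3 rises to a double bond.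

The varied group stands on C2, an atom that gains a bond, so the exchange sits directly on a reacting atom, with O1 as its neighbour. Does the exchange touch the barrier? If so, in which direction, and by how much? What becomes of the two new bonds at the transition state, and where does the step end?

Turning to energies, unless the sentence names something else, read every energy as electronic energy at ωB97M-V/def2-TZVP on geometries from B3LYP-D3(BJ)/def2-SVP in the gas phase and every barrier as measured from the separated molecules. Each member's transition state is the exo one; the endo paths are not compared here. For the barrier itself, going from the acetoxymethyl member to the 1,3-dioxolan-2-yl member lowers the barrier in electronic energy above the separated molecules at ωB97M-V/def2-TZVP//B3LYP-D3(BJ)/def2-SVP in the gas phase by 3.9 kcal/mol, from 25.0 kcal/mol to 21.1 kcal/mol.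

Each transition state is the next place to look. Bond orders are Wiberg bond orders in the IAO basis, at B3LYP-D3(BJ)/def2-SVP. The group stands on C2. Attention goes to C6-C2, the new bond at that carbon, and then to C4-O1, the new bond at its oxygen neighbour. How far has each come in the two members, and how far have the two come on average? The two members are about the same in the mean share of their change in bond order that the two forming bonds have made, the share of its change in bond order that C6-C2 has made and the share of its change in bond order that C4-O1 has made, all at the transition state. Setting the two new bonds against each other within one member, at the transition state of the 1,3-dioxolan-2-yl member, C4-O1 is less advanced than C6-C2.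

How evenly do the two bonds change across the pair? As computed, the synchronicity at the transition state of the 1,3-dioxolan-2-yl member, 0.77, is smaller than that at the transition state of the acetoxymethyl member, 0.84. And where does each transition state stand along its path? The transition state is central in both members.

The remaining question concerns the products, `Cl[C@]12C=C[C@H](O[C@H]1C1OCCO1)O2` and `CC(=O)OC[C@H]1O[C@@H]2C=C[C@@]1(Cl)O2`. In the computed energies, the reaction energy in electronic energy between the separate, relaxed molecules of the two sides at ωB97M-V/def2-TZVP//B3LYP-D3(BJ)/def2-SVP in the gas phase for the 1,3-dioxolan-2-yl member, -3.8 kcal/mol, is lower than that for the acetoxymethyl member, -1.5 kcal/mol.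

A final pair of barriers comes from the method that supplied the geometries: the barrier in electronic energy above the separated molecules at B3LYP-D3(BJ)/def2-SVP in the gas phase for the acetoxymethyl member, 22.7 kcal/mol, is higher than that for the 1,3-dioxolan-2-yl member, 18.2 kcal/mol.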